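Question: for the transfer of two hydrogen atoms from `CCO` to `C=NC`, what barrier does each of the applied levels of theory give for the same saddle point?

Answer. Start with the structures as drawn, `C[N:9]=[CH2:1].C[CH2:4][OH:7]>>C[CH:4]=[O:7].C[NH:9][CH3:1]`. In `C[N:9]=[CH2:1]` the nitrogen N9 carries a methyl group and is doubly bonded to the methylene carbon C1. In `C[CH2:4][OH:7]` the carbon C4 carries a methyl group, the hydrogen H4 and the oxygen O7, and O7 carries the hydrogen H7. The products are `C[CH:4]=[O:7]` and `C[NH:9][CH3:1]`. Two bonds form, C1-H7 and N9-H4. Two bonds break, H7-O7 and H4-C4. C4-O7 rises to a double bond, and C1-N9 drops to a single bond. At the saddle point the reacting atoms C1, H7, O7, C4, H4 and N9 form a ring of six atoms. The saddle point and the minima on both sides were optimised at B3LYP-D3(BJ)/def2-SVP in the gas phase; every other level enters as a single point on those geometries.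

How high is the barrier, and how far does the number differ between these levels? A word on the convention comes before any energy: what follows is electronic energy at B3LYP-D3(BJ)/def2-SVP in the gas phase wherever nothing else is named, with each barrier counted from the separated molecules.

For the barriers, on the geometries optimised at B3LYP-D3(BJ)/def2-SVP, the saddle point's and those of the minima on both sides, the barrier in electronic energy above the separated molecules in the gas phase comes to 32.9 kcal/mol at B3LYP-D3(BJ)/def2-SVP, 37.7 kcal/mol at B3LYP/def2-SVP and 43.8 kcal/mol at M06-2X/def2-TZVP.

What about the energy balance of the whole step? The geometry's own level yields a reaction energy in electronic energy between the separate, relaxed molecules of the two sides at B3LYP-D3(BJ)/def2-SVP in the gas phase that comes to -9.8 kcal/mol. Leaving out the dispersion term, one obtains a reaction energy in electronic energy between the separate, relaxed molecules of the two sides at B3LYP/def2-SVP//B3LYP-D3(BJ)/def2-SVP in the gas phase that comes to -9.7 kcal/mol. The third level in the series returns a reaction energy in electronic energy between the separate, relaxed molecules of the two sides at M06-2X/def2-TZVP//B3LYP-D3(BJ)/def2-SVP in the gas phase that comes to -7.0 kcal/mol.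

Now the shifts of the barrier against the geometry's own level, in the same order. As for the dispersion term, at B3LYP-D3(BJ)/def2-SVP, in electronic energy, the D3(BJ) dispersion term lowers the barrier, counted from the separated molecules, by 4.8 kcal/mol. As for the remaining level, set against B3LYP-D3(BJ)/def2-SVP, M06-2X/def2-TZVP//B3LYP-D3(BJ)/def2-SVP raises the barrier, counted from the separated molecules, by 10.9 kcal/mol, both in electronic energy in the gas phase.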